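In `c1coc([C@H:5]2[CH:3]=[CH:6][CH2:1][N:4]=[N:2]2)n1>>c1coc(/[CH:5]=[CH:3]/[CH:6]=[CH2:1])n1.[N:2]#[N:4]` you have to break two bonds, C5-N2 and C1-N4. The step drawn here, read from left to right, is a retro-Diels-Alder loss of dinitrogen from a 3,6-dihydropyridazine to a diene. And which bonds have to be made? None between atoms that start apart: every bond of the products joins atoms already bonded in the reactant.

What do you see on the left? A ring of six atoms, running C5, C3, C6, C1, N4, N2 and closing back on C5, with double bonds at C3-C6 and N4-N2. What sits at the two carbons that lose nitrogen? C5 is a stereocentre as drawn, carrying one hydrogen and an oxazole ring, joined through the ring carbon between oxygen and nitrogen. C1 is a methylene carbon with two hydrogens.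

And on the right? N2 and N4 leave as dinitrogen, with N4-N2 now drawn as a triple bond. The other product is an open chain. C5-C3 rises to a double bond, C6-C1 rises to a double bond, and C3-C6 drops to a single bond. Across C5-C3 the drawing places the oxazole ring and C6 trans, and C1 is the chain's methylene end.

A solvent model enters by single points alone, on the geometries optimised in the gas phase; all barriers rest on electronic energies from B3LYP-D3(BJ)/def2-SVP; every barrier is taken from the reactant at its lowest located minimum. This step's barrier stands at 5.1 kcal/mol in a conductor-like polarizable continuum model of acetonitrile and at 5.5 kcal/mol in the SMD (solvation model based on density) continuum model of acetonitrile, a shift of +0.4 kcal/mol with the change of model. Across the 345 steps counted in this class, the shift of the barrier has +0.7 kcal/mol as its median and +0.5 kcal/mol to +0.9 kcal/mol as the span of eight in ten; this step belongs to those counted and lies below that span. As for a further step of this class, add 0.7 kcal/mol to its barrier in the conductor-like model of acetonitrile to estimate the one in the SMD model of acetonitrile; the margin that goes with the estimate is 0.2 kcal/mol (so far does the span reach from its median); what the margin covers is the shift's spread among the counted steps, not a model's error. With this step's own numbers the rule reads 5.1 kcal/mol plus 0.7 kcal/mol, or 5.8 kcal/mol; the calculation in the SMD model of acetonitrile gives 5.5 kcal/mol, and that leaves 0.3 kcal/mol, outside the margin; the barrier in the conductor-like model of acetonitrile, left as it is, lies 0.4 kcal/mol from the value computed in the SMD model of acetonitrile.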